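Look at the drawing and read the groups off it: `CCC[C@:3]1(CC)[CH2:1][C:2](=O)[O:7]1>>CCC[C:3](CC)=[O:7].O=[C:2]=[CH2:1]`. As drawn, from left to right, this step is a [2+2] cycloreversion of a beta-lactone to a ketene and a carbonyl compound. What sits at the reacting atoms? C3 carries a propyl group and an ethyl group, and it bears no hydrogen. Its two remaining bonds lead to C1 and O7, so it has four different substituents, and the drawing gives this stereocentre a defined configuration. C1 is a methylene carbon: two hydrogens, with C3 and C2 as its neighbours. C2 is a carbonyl carbon, holding its carbonyl oxygen, and its two remaining bonds lead to C1 and O7. O7 is bonded to C2 on one side and to C3 on the other.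

How large is the ring of the reactant, `CCC[C@]1(CC)CC(=O)O1`? It has four atoms as drawn, and it is the only ring in the molecule.

Now, which bonds change? Two bonds break, and both belong to the ring: C1-C3 and O7-C2. No bond forms between atoms that were apart in the reactant. C1-C2 rises to a double bond. C3-O7 rises to a double bond as well. The bonds within the propyl and ethyl groups are untouched, and so is the bond from C2 to its carbonyl oxygen.

There is one molecule on the left and there are two on the right, so what are they? C3 and O7 belong to the ketone `CCC[C:3](=[O:7])CC`, where C3 bears a double bond to O7 beside its propyl and ethyl groups and is no longer a stereocentre. C1 and C2 belong to the ketene `[CH2:1]=[C:2]=O`, where C2 bears double bonds to C1 and to its carbonyl oxygen, and C1 has its two hydrogens.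

B3LYP-D3(BJ)/def2-SVP, gas phase, for energies, geometries and harmonic frequencies alike; in this class one molecule passes through the saddle point, and both barriers count from the reactant at its lowest located minimum. The energy that vibrations keep at absolute zero, the zero-point energy, differs between starting point and saddle point: that difference is added. A correction of -2.8 kcal/mol leads from 51.0 kcal/mol in electronic energy to 48.2 kcal/mol with zero-point energy. Over 166 counted reactions of the class: a median of -3.0 kcal/mol, -3.5 kcal/mol to -2.6 kcal/mol for four in five. Taking 3.0 kcal/mol off the electronic barrier of each of these reactions gave the one with zero-point energy to within 0.5 kcal/mol in at least four cases in five: the margin to keep. What the median correction gives here, 48.0 kcal/mol, misses the computed 48.2 kcal/mol by 0.2 kcal/mol: inside the margin.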